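`N#CC[C:8](CC#N)=[S+:5][O-:6].C[C:3]#[CH:9]`

Which atoms of these two molecules become bonded, and what stands on them?

Read the groups off the drawing: two cyanomethyl groups sit on C8, and a methyl group sits on C3, in `N#CC[C:8](CC#N)=[S+:5][O-:6].C[C:3]#[CH:9]>>C[C:3]1=[CH:9][C:8](CC#N)(CC#N)[S:5][O:6]1`.

The step drawn here, read from left to right, is a 1,3-dipolar cycloaddition of a sulfine (a thiocarbonyl oxide) to an alkyne.

The left side holds two molecules. One is the sulfine: C8 is double-bonded to S5, S5 bears a positive formal charge, and O6, singly bonded to S5, bears a negative formal charge. C8 carries no hydrogen, and each of its two methylene neighbours is bonded to a cyano group. The other molecule is propyne, a terminal alkyne: C3 and C9 share the triple bond, and C9 carries one hydrogen.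

The right side holds one molecule with no formal charges, and it contains a ring of five atoms, running C8, S5, O6, C3, C9 and back to C8. Two bonds are new: C8-C9 forms, and O6-C3 forms. No bond is gone entirely from the drawing. C8-S5 drops to a single bond, and C9-C3 drops to a double bond. C8 now has four single bonds, to S5, to C9 and to the two methylene carbons.

The two levels differ in how the energy is computed, not in the structures: the geometries are those of B3LYP-D3(BJ)/def2-SVP; the energies are electronic, in the gas phase; a reaction energy is the difference between the separate, relaxed molecules of the two sides.

From B3LYP/def2-SVP to B3LYP-D3(BJ)/def2-SVP this step's reaction energy goes from -59.6 kcal/mol to -66.8 kcal/mol: the reaction energy shifts by -7.2 kcal/mol.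

Among the 679 steps counted for this class, the median shift is -8.7 kcal/mol, with eight of ten between -10.6 kcal/mol and -6.5 kcal/mol; this step is among those counted and lies inside that span.

On a further step of the class, its reaction energy at B3LYP/def2-SVP less 8.7 kcal/mol stands for the one at B3LYP-D3(BJ)/def2-SVP, usually to within 2.2 kcal/mol, that span's farthest reach from its median; what the margin covers is the shift's spread among the counted steps, not the error of either level.

On this step: -59.6 kcal/mol less 8.7 kcal/mol gives -68.3 kcal/mol; at B3LYP-D3(BJ)/def2-SVP the calculation gives -66.8 kcal/mol; the two values lie 1.5 kcal/mol apart, inside the margin.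

How often such an estimate holds was counted on some computed cases of the class; for further cases it may hold less often.

A basis as small as def2-SVP describes oxidised sulfur poorly. With the geometries unchanged, a better level, ωB97M-V/def2-TZVP, gives this step a reaction energy of -56.5 kcal/mol.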